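`CCC[C:6]#[N+:9][S-:5].c1cc([C:1]#[CH:4])co1`

A straight propyl chain sits on C6 of `CCC[C:6]#[N+:9][S-:5]`, and this carbon is joined by a triple bond to N9, which carries a formal positive charge. N9 is bonded in turn to S5, which carries a formal negative charge and bears no group. The reacting chain of this molecule thus runs C6, N9, S5, with the propyl chain at its carbon end. The second molecule, `c1cc([C:1]#[CH:4])co1`, has a triple bond between C1 and C4. C4 is a terminal carbon with one hydrogen. C1 carries a furan ring, attached through a ring carbon that is not bonded to the ring oxygen. The furan ring counts five ring atoms, four carbons and one oxygen. In the reaction `CCC[C:6]#[N+:9][S-:5].c1cc([C:1]#[CH:4])co1>>CCC[c:6]1[n:9][s:5][cH:4][c:1]1-c1ccoc1`, the two ends of the reacting chain add across the triple bond of the second molecule: C6-C1 forms and S5-C4 forms, while C6-N9 and C1-C4, each drawn triple in its reactant, end up as bonds of a new ring. The product is `CCC[c:6]1[n:9][s:5][cH:4][c:1]1-c1ccoc1`, an isothiazole carrying a furan ring. The new ring holds five atoms: one sulfur, one nitrogen and three carbons. Read around this ring, the atoms run C6, N9, S5, C4, C1 and back to C6. The propyl chain stays on C6, next to N9. The furan ring stays on C1, the ring carbon between C6 and C4, and it is drawn unchanged in the product. The hydrogen stays on C4, which is now bonded to S5. The propyl chain and the furan ring thus end up on neighbouring ring carbons, and N9 and S5 bear no group. No formal charge remains in the drawn product. For this reaction's class there is a card, counted over 59 reactions that we computed ourselves; as drawn, each is a 1,3-dipolar cycloaddition of a nitrile sulfide to an alkyne, and each has a path that joins its two ends; all of them are computed here along the path that bonds the substituted carbon of the alkyne to the carbon end of the dipole, and vary in the group on the nitrile sulfide's carbon and in the group on the triple bond. The level is ωB97M-V/def2-TZVP//B3LYP-D3(BJ)/def2-SVP in the gas phase, the energies are electronic, and a barrier counts from the separated molecules. On the card the middle eight tenths of the barriers run from 5.0 kcal/mol to 13.3 kcal/mol, around a median of 6.8 kcal/mol. As an estimate for a member left out, the median of the others has a mean absolute error of 3.2 kcal/mol; for 37% of the members it lies within two kcal/mol. The card's estimate for this reaction, made without it, comes to 6.8 kcal/mol. The calculation gives a barrier of 11.0 kcal/mol. Against the card's middle eight tenths this barrier lies inside the span. The estimate is 4.2 kcal/mol too low; this miss is larger than the card's mean error, 3.2 kcal/mol. At the saddle point, C6-C1: between 2.31 Å and 2.45 Å in eight of ten of the card's reactions, 2.40 Å by the card's estimate, 2.37 Å in the calculation; S5-C4: between 2.55 Å and 2.75 Å in eight of ten of the card's reactions, 2.65 Å by the card's estimate, 2.58 Å in the calculation. As judged by how far its bonds have changed, the saddle point is early.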